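One bond to make and one to break in `C[C:4]#[N+:9][N-:1][C:10](C1CC1)=[C:7](C)[CH3:6]>>C/[CH:4]=[N:9]/[N:1]=[C:10](/C1CC1)[C:7](C)=[CH2:6]`: H6-C4 forms and H6-C6 breaks. The step drawn here, read from left to right, is a [1,6] shift of hydrogen from a methyl group, cis to the dipole on the far carbon of the vinyl group, to the nitrile carbon of an N-vinyl nitrile imine, giving an azine. This shift is one of two rival steps of this nitrile imine, and this calculation does not show it to beat the other, ring closure to a 4H-pyrazole.

What do the structures themselves give? H6 starts on C6, a methyl carbon attached to C7. C7 carries a second methyl group and is double-bonded to C10, which bears the cyclopropyl ring and N1. N1 is joined to N9, and N9 is triply bonded to C4, which carries the other methyl group of the molecule. The moving hydrogen is not the only change in the drawing. C6-C7 rises to a double bond, C7-C10 drops to a single bond, and C10-N1 rises to a double bond. N9-C4 is drawn triple on the left and double on the right.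

Nothing about the passage of H6 can be read from the drawing, so the saddle point has to be examined. How long are H6-C6 and H6-C4 there? The optimised structure has H6-C4 at 1.40 Å and H6-C6 at 1.33 Å at the transition state. For comparison, the path starts from an H6-C6 distance of 1.11 Å at the reactant end of the path and finishes with an H6-C4 distance of 1.11 Å at the product end of the path.

Distances are one measure and bond orders another. By bond order is meant the Wiberg bond order in the IAO basis, by charge the IAO charge, at B3LYP-D3(BJ)/def2-SVP. Which of the two bonds to H6 has come further? H6-C4 has covered 44% of the way to its product bond order at the transition state, and H6-C6 has covered 45% of the way to its product bond order. At the transition state, H6-C6 and H6-C4 are about equally far along. Where does that put the structure between reactant and product? This is a central transition state, and the two forming and breaking bonds have made 45% of their change in bond order on average at the transition state.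

What of the rest of the chain at that point? The saddle point shows C6-C7 with a bond order of 1.27, C7-C10 with a bond order of 1.44 and C10-N1 with a bond order of 1.30. The link between the two nitrogens has N9-N1 with a bond order of 1.35.

Does the travelling atom carry a changing charge? The calculation has a charge of 0.12 e on H6 at the reactant end of the path and a charge of 0.12 e on H6 at the transition state.

Is there any stop on the way? The path runs in one stage.

How high is the climb, and where does it end? What follows is free energy (low modes after Grimme, 1 M) at ωB97M-V/def2-TZVP on geometries from B3LYP-D3(BJ)/def2-SVP in the gas phase, with each barrier counted from the minimum at the reactant end of the path, wherever nothing else is named. The hydrogen shift has a 20.3 kcal/mol barrier at ωB97M-V/def2-TZVP//B3LYP-D3(BJ)/def2-SVP in the gas phase, in free energy (low modes after Grimme, 1 M), above the minimum at the reactant end of the path. The step ends with a -28.4 kcal/mol reaction energy at ωB97M-V/def2-TZVP//B3LYP-D3(BJ)/def2-SVP in the gas phase, in free energy (low modes after Grimme, 1 M), between the minima at the two ends of the path.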